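In `CC(C)[C:7](C(C)C)=[C:8]=O.C[C:1]#[CH:9]>>CC(C)[C:7]1(C(C)C)[C:8](=O)[CH:9]=[C:1]1C`, the bonds to be made are C7-C1 and C8-C9, and the bonds to be reduced in order are C7-C8 and C9-C1. As drawn, from left to right, this step is a [2+2] cycloaddition of a ketene with an alkyne to a cyclobutenone. The ketene, `CC(C)[C:7](=[C:8]=O)C(C)C`, has a line of two carbon atoms and one oxygen atom: C7 is doubly bonded to C8, and C8 is doubly bonded to the oxygen atom. C7 carries two isopropyl groups and no hydrogen. C8 carries nothing beyond C7 and the oxygen atom. The alkyne, `[CH:9]#[C:1]C`, is propyne, whose triple bond joins C1 and C9. C1 carries a methyl group and C9 carries one hydrogen, so the two ends of the triple bond differ as drawn. The drawn product settles which end meets which: C7 is joined to the methyl-bearing C1, and C8 is joined to the hydrogen-bearing C9. C7-C8 drops to a single bond, and C9-C1 drops to a double bond. The carbon-oxygen double bond at C8 stands on both sides of the arrow, and the oxygen atom takes part in neither new bond. The product, `C[C:1]1=[CH:9][C:8](=O)[C:7]1(C(C)C)C(C)C`, has a new ring of four carbon atoms, running C7, C8, C9, C1. C7 now bears its two isopropyl groups and two ring bonds, C8 is a ketone carbon, and the ring double bond joins C9, with its hydrogen, to C1, with its methyl group. Counted from the separated molecules: electronic energies, gas phase, geometries from B3LYP-D3(BJ)/def2-SVP throughout. The barrier of this step: 31.3 kcal/mol at M06-2X/def2-TZVP; 30.2 kcal/mol at ωB97M-V/def2-TZVP; the move, -1.1 kcal/mol. Of its class 51 steps are computed alike: for them that move has a median of -0.8 kcal/mol, and eight of ten lie between -1.4 kcal/mol and +0.3 kcal/mol: this step lies inside that span. The barrier at M06-2X/def2-TZVP with the class's median added came within 1.1 kcal/mol of the barrier at ωB97M-V/def2-TZVP in eight of ten or more of these steps: allow for as much on a next step of the class. On this step itself 31.3 kcal/mol with the median added gives 30.5 kcal/mol, 0.3 kcal/mol from the 30.2 kcal/mol at ωB97M-V/def2-TZVP: within that allowance; taken as it is, the barrier at M06-2X/def2-TZVP misses that at ωB97M-V/def2-TZVP by 1.1 kcal/mol; this step is one of the 51 steps counted.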